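At the reactant end of the path stands the allyl sulfilimine `[CH2:3]=[C:4](C)[CH2:5][S@:8](=[N:6]C(C)=O)c1ccncc1`. Its sulfur, S8, carries three groups: a pyridine ring, attached through the ring carbon opposite the ring nitrogen; the nitrogen N6, drawn with a double bond to sulfur and bearing an acetyl group; and the methylene carbon C5. From C5 the allyl chain runs on to C4, which bears a methyl group and a drawn double bond to the terminal methylene carbon C3. Read along the chain, the atoms C3, C4, C5, S8 and N6 follow one another in a single line of bonds, so C3 and N6 are its two ends.

The step as drawn, with labels on the reacting atoms, is `CC(=O)[N:6]=[S@:8](c1ccncc1)[CH2:5][C:4](C)=[CH2:3]>>CC(=O)[N:6]([CH2:3][C:4](C)=[CH2:5])[S:8]c1ccncc1`. The step drawn here, read from left to right, is a [2,3] rearrangement of an allyl sulfilimine to an N-allyl sulfenamide. Between the atoms just named, C3-N6 forms, a new bond between the two ends of that line, and C5-S8 breaks. N6-S8 and C3-C4 drop to single bonds and C4-C5 rises to a double bond, so C4 still has a double bond but now shares it with C5. In the N-allyl sulfenamide `[CH2:5]=[C:4](C)[CH2:3][N:6]([S:8]c1ccncc1)C(C)=O`, N6 holds the acetyl group, C3 and sulfur, and S8 keeps the pyridine ring.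

Two conventions apply from here on. Charges are IAO charges and bond orders are Wiberg bond orders in the IAO basis. Unless the sentence names something else, read every energy as electronic energy at B3LYP-D3(BJ)/def2-SVP in the gas phase and every barrier as measured from the minimum at the reactant end of the path.

Two pairs of atoms carry the account along the path: C3 with N6, and C5 with S8. In the calculation, once 50% of the stretch of the path in which the bonds change lies behind, the electronic energy at B3LYP-D3(BJ)/def2-SVP in the gas phase has come to 8.6 kcal/mol above the minimum at the reactant end of the path; C3-N6 measures 2.44 Å (bond order 0.20), C5-S8 measures 2.46 Å (0.36).

Where does the transition state lie? 54% of the stretch of the path in which the bonds change lies before the transition state. How high does it stand? The climb to it amounts to an 8.7 kcal/mol barrier in electronic energy above the minimum at the reactant end of the path at B3LYP-D3(BJ)/def2-SVP in the gas phase. Beside that figure stands a 19.9 kcal/mol barrier in electronic energy above the minimum at the reactant end of the path at ωB97M-V/def2-TZVP//B3LYP-D3(BJ)/def2-SVP in the gas phase.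

Which of the two bonds has come further at the transition state? C5-S8 is further along than C3-N6 at the transition state. And how far has the change in bond order come there? At the transition state the two forming and breaking bonds stand, on average, at 42% of their change in bond order; under 40% counts as early and over 60% as late, so it is central; the per cent of the stretch measures something else, the place on the way.

Do C5-S8 and C3-N6 change together or one after the other? Along the path C5-S8 changes before C3-N6. In figures, C5-S8 is half changed at 45% of the stretch of the path in which the bonds change, and C3-N6 is half changed at 73% of that stretch. On the count of stages, the path runs in one stage.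

The atoms to read past the saddle point are again C3, N6, C5 and S8. Once 75% of the stretch of the path in which the bonds change lies behind, the electronic energy at B3LYP-D3(BJ)/def2-SVP in the gas phase has come to 5.4 kcal/mol above the minimum at the reactant end of the path; C3-N6 measures 2.02 Å (bond order 0.52), C5-S8 measures 2.70 Å (0.14). The path goes on beyond the point at 75% of that stretch: the energy there is still 34.5 kcal/mol above the minimum at the product end of the path. The step as a whole carries a -29.1 kcal/mol reaction energy in electronic energy between the minima at the two ends of the path at B3LYP-D3(BJ)/def2-SVP in the gas phase. Oxidised sulfur needs a larger basis than def2-SVP. On the same geometries the more reliable ωB97M-V/def2-TZVP gives this step a reaction energy of -22.4 kcal/mol.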